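Note to self, one step to work through: `[CH:4](=[CH2:9])COCn1c(c(c(=O)[nH]c1=O)CC)[C@H](F)c1cc(C)cc(C)c1.[C:8](C1CCCCC1)#[N+:5][O-:6]>>C(OC[C@H:4]1[CH2:9][C:8](=[N:5][O:6]1)C1CCCCC1)n1c(=O)[nH]c(c(c1[C@H](F)c1cc(C)cc(c1)C)CC)=O`.

Read left to right, the step is a cycloaddition of a nitrile oxide to a terminal alkene.

The forecaster had the structures, the bonds that change, the method and the questions, but no number. The forecaster thought the new bonds would form in one step but unevenly. It reasoned that C9-C8 would be the more advanced bond. The terminal carbon should meet the dipole carbon with good orbital overlap, and carbon-carbon bonding should be favoured at long range. The forecaster expected C4-O6 to be less advanced because the oxygen end would approach the more substituted carbon with its electron-withdrawing alkoxymethyl group. The forecaster argued that a strongly exothermic step should have an early, reactant-like transition state. It expected the forming bonds to be long there, with C4-O6 the longer.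

On the barrier, the forecaster judged the uracil and fluorobenzyl portion too remote to have much electronic influence. It assumed the cyclohexyl group would slightly stabilise the dipole. It reasoned that the large substrate could make dispersion contact with the cyclohexyl ring at the saddle point, and that this contact would lower the barrier counted from separated molecules in the gas phase.

Back to the drawing for a moment. The substrate carries C9-C4 as a terminal double bond, and the cyclohexyl nitrile oxide carries C8, N5 and O6 in a row. C9-C8 and C4-O6 are new bonds, C9-C4 turns into a single bond, and C8-N5 goes from a triple to a double bond. The product holds a new five-membered ring.

Now the calculation. The source of the structures and energies is a neural network potential named OrbMol v2. The potential mimics ωB97M-V/def2-TZVPD. Geometries and energies both include a correction from a small network taught on related steps at the potential's target DFT level. Barriers are counted from the isolated molecules, as gas-phase electronic energy.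

How high is the climb? The step has a 7.4 kcal/mol barrier. The blind forecast of 10.5 kcal/mol for the barrier proved 3.1 kcal/mol too high. The step also comes with an energy change of -53.9 kcal/mol, between the isolated, relaxed molecules of both sides. The barrier comes from a single starting conformer.

Next, the bonds. GFN2-xTB yielded the Wiberg bond orders and the charges. The saddle point has a C9-C4 bond order of 1.69 at the saddle, a C8-N5 bond order of 2.11 and an N5-O6 bond order of 1.35. The forming bonds carry a C9-C8 bond order of 0.27 and a C4-O6 bond order of 0.19. As for charge, the substrate has given up electron density at the saddle point, and the cyclohexyl nitrile oxide has taken up electron density at the transition state.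

The finished ring has C9-C8 measuring 1.51 Å at the product end and a C4-O6 distance of 1.44 Å at the product end of the path.

Now the distances at the saddle point, the carbon-carbon contact to begin with. The optimised structure has C9-C8 of length 2.16 Å at the saddle. The forecast of 2.23 Å for C9-C8 turned out 0.07 Å too long. For the carbon-oxygen contact, the computed geometry has C4-O6 measuring 2.29 Å at the saddle point. The forecast of 2.40 Å for C4-O6 lay 0.11 Å too long.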